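`C(N(c1[c:6]c(C(OC)=O)n(c1)C)C[CH:3]=[CH2:8])(Cn1cc(C2C(=O)NC(=O)C=2c2c[nH]c3ccccc23)c2ccccc12)=O`

The bonds to ask about are C3-C6 and C8-C3 in `C(N(c1[c:6]c(C(OC)=O)n(c1)C)C[CH:3]=[CH2:8])(Cn1cc(C2C(=O)NC(=O)C=2c2c[nH]c3ccccc23)c2ccccc12)=O>>[CH2:8][C@H:3]1[c:6]2c(N(C(Cn3cc(c4c3cccc4)C3=C(c4c5ccccc5[nH]c4)C(NC3=O)=O)=O)C1)cn(C)c2C(OC)=O`. C3-C6 is the new bond, no drawn bond breaks, and C8-C3 drops to a single bond. What happens here is an attack of an aryl radical on an allyl group that closes a five-membered ring.

C6 is the radical carbon of the pyrrole ring. One of its ring neighbours carries the ester group and the other carries the amide nitrogen. That nitrogen bears the allyl group, in which C3 is the inner alkene carbon, joined to the methylene on nitrogen, and C8 is the terminal methylene. In the product, C3 is a ring member and a stereocentre, and C8 is a methylene radical outside the new ring. The acyl group on the nitrogen, with its indole units and its imide ring, is drawn unchanged on both sides.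

The drawings settle none of the following. How close do C6 and C3 stand at the saddle point? How long is C8-C3 there? The optimised saddle point has C3-C6 measuring 2.26 Å at the saddle point, with a C8-C3 separation of 1.35 Å in the transition structure. For scale, the calculation yields C8-C3 at 1.32 Å at the path's reactant end. The other side of the step has C3-C6 at 1.51 Å at the end of the path, with a C8-C3 separation of 1.48 Å at the path's end.

How high is the climb, and where does the step finish? For the energies, barriers count from the path's first minimum, as gas-phase free energy (low modes after Grimme, 298 K, 1 atm). Behind energies and geometries stands OrbMol v2, a neural network potential. The calculation yields a barrier of 6.5 kcal/mol. The ring closure comes out with a reaction energy of -28.8 kcal/mol between the two end minima. The path was followed from one initial conformer. The potential mimics ωB97M-V with def2-TZVPD.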